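A phenyl group on one ring carbon, a furan ring on a ring nitrogen and a carbonyl oxygen on the other ring carbon: that is what the drawing of the reactant offers, and the whole step is `O=[c:3]1[o:7][c:4](-c2ccccc2)[n:6][n:5]1-c1ccco1>>O=[C:3]=[O:7].c1ccc([C:4]#[N+:6][N-:5]c2ccco2)cc1`. The step drawn here, read from left to right, is a loss of carbon dioxide from a 1,3,4-oxadiazol-2(3H)-one to a nitrile imine.

Now atom by atom, for my later self. The reactant is a five-membered ring of two carbons, two nitrogens and one oxygen. Going round it by label: C3 is joined to O7 and N5 and carries the exocyclic carbonyl oxygen, which has no label of its own and stays on C3 in the product. O7 links C3 to C4. C4 carries the phenyl group and is joined to N6. N6 carries nothing beyond its two ring neighbours, C4 and N5. N5 closes the ring back to C3 and carries the furan ring, attached through the furan carbon next to the furan oxygen. So the two substituents sit on C4 and N5, the ends of the three-atom chain C4, N6, N5, while N6 in the middle is bare.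

Two bonds break: C4-O7 and N5-C3. No new bond between separate atoms forms as drawn. Those two cuts free the piece made of C3, its carbonyl oxygen and O7, and that piece leaves as carbon dioxide, `O=[C:3]=[O:7]`. C3-O7 rises to a double bond, so C3 ends up with two double bonds, one to O7 and one to the unlabelled oxygen. What stays behind is the open chain `[C:4](#[N+:6][N-:5]c1ccco1)c1ccccc1`: the phenyl group on C4, a triple bond from C4 to N6, then N5 with the furan ring on it. The drawn formal charges are plus on N6 and minus on N5, and the reactant carries none. Neither the phenyl group nor the furan ring has a bond that changes in the drawing. One reactant goes to two products, and both cuts belong to the same step as drawn.

So the question to keep in mind: how far have C4-O7 and N5-C3 each gone at the saddle point, and where does that put this step among others of its class?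

At B3LYP-D3(BJ)/def2-SVP in the gas phase: electronic energies, counted from the minimum at the reactant end of the path; a bond's progress is the share made of its change in Wiberg bond order between the path's two ends. 50.7 kcal/mol up to the saddle point, +32.8 kcal/mol from end to end of the path. The saddle point has C4-O7 at 2.32 Å (bond order 0.15) and N5-C3 at 1.73 Å (bond order 0.54). On the mean the two breaking bonds have come 68% of their way at the saddle point; the 44 steps of its class computed alike show a median of 70%, eight of ten between 68% and 70%: this step lies at the lower edge of that span, within a point of its end. Halved at the median of their reaction energies, +37.1 kcal/mol, these steps show a median of 70% at the saddle points of the less uphill half and of 70% in the other half: within a point of each other: in this class the two halves do not part; this step is of the less uphill half. Three classes computed alike, in the order of their median reaction energies, each with that median and with the median of how far the bonds have come at its saddle points: a 1,3-dipolar cycloaddition of an azomethine imine to an alkyne, 57 steps: -58.7 kcal/mol, 24%; a transfer of two hydrogens from an amine borane to an imine, 53 steps: -19.8 kcal/mol, 38%; this step's class, 44 steps: +37.1 kcal/mol, 70%. Of every 100 steps of this step's class 98 have the bond in C4-O7's place further along at the saddle point, 0 the one in N5-C3's place, and in 2 the two are level or no call can be made; in this step C4-O7 is the further along. On a next step of this step's class allow for 2 points to either side of the class's median: eight of ten or more of its steps lie within that. With the geometries unchanged, a better level, ωB97M-V/def2-TZVP, gives this step a barrier of 57.8 kcal/mol.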